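`CO/[CH:1]=[CH:5]\[CH:2]=[CH2:9].C[C:8]#[C:6]C#N>>CO[C@H:1]1[CH:5]=[CH:2][CH2:9][C:8](C)=[C:6]1C#N`

`CC(=O)O/[CH:1]=[CH:5]\[CH:2]=[CH2:9].C[C:8]#[C:6]C#N>>CC(=O)O[C@@H:1]1[CH:5]=[CH:2][CH2:9][C:8](C)=[C:6]1C#N`

One class holds both reactions shown: taken from left to right as drawn, either one is a Diels-Alder reaction with an alkyne as the dienophile.

The single change between the two structures is the group on C1: a methoxy group in the methoxy member, an acetoxy group in the acetoxy member. In each member the left-hand side holds two separate molecules. One is the diene, a chain of C1, C5, C2 and C9 with double bonds at C1-C5 and C2-C9. The other is the alkyne, with its triple bond at C8-C6, a methyl group on C8 and a cyano group on C6. The right-hand side holds one molecule, a six-membered ring of C1, C5, C2, C9, C8 and C6. In both members that ring has two bonds absent from the left-hand side: C9-C8 and C1-C6. No connection between atoms is gone. C2-C5 rises to a double bond, and C9-C2 and C5-C1 each drop to a single bond. C8-C6, a triple bond on the left-hand side, is a double bond on the right-hand side. On both sides the changed group stands on C1, an atom whose bonds change, and is attached through its oxygen. On the left-hand side C1 is an end of the diene; on the right-hand side it is the ring atom bonded to C6.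

Lower means more negative or less positive, and a lower member is named only where the two differ by more than 1.0 kcal/mol; the four numbers rest on the structures optimised at B3LYP-D3(BJ)/def2-SVP; the reaction energies compared are electronic ones, for the gas phase; right-hand side less left-hand side, taken between the separate, relaxed molecules of the two sides: that is either member's reaction energy.

At B3LYP/def2-SVP the reaction energy of the methoxy member is -47.8 kcal/mol and that of the acetoxy member -51.4 kcal/mol, so that the acetoxy member lies 3.6 kcal/mol lower.

At B3LYP-D3(BJ)/def2-SVP the methoxy member shows a reaction energy of -57.0 kcal/mol, the acetoxy member one of -60.5 kcal/mol, so that the acetoxy member lies 3.5 kcal/mol lower.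

On paper, the acetoxy member's reaction forwards and the methoxy member's backwards add up to an exchange, whose energy is the acetoxy member's reaction energy less the methoxy member's.

On going from B3LYP/def2-SVP to B3LYP-D3(BJ)/def2-SVP the reaction energy of the methoxy member shifts by -9.2 kcal/mol, the one of the acetoxy member by -9.1 kcal/mol; with its sign, the difference is -3.6 kcal/mol before and -3.5 kcal/mol after the change, 0.1 kcal/mol apart.

For this class the count runs over 112 pairs, which draw on 157 reactions: 0.3 kcal/mol is the median size of a difference's change, 9.1 kcal/mol that of a reaction energy's shift; in eight pairs out of ten the change is 0.8 kcal/mol or less; of 89 pairs with a lower member at B3LYP/def2-SVP, that member is still the lower at B3LYP-D3(BJ)/def2-SVP in 87, the other one in none, and the call is too close in 2; the pairs counted for the class include this pair.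

Looking ahead to the next pair of this class, the difference at B3LYP/def2-SVP serves as the estimate at B3LYP-D3(BJ)/def2-SVP, to within 0.8 kcal/mol eight times out of ten; in 87 of the 89 ranked pairs the lower member stays the same; a difference changes by 0.3 kcal/mol in the median, a reaction energy on its own shifts by 9.1 kcal/mol: at least twice as much; whether either level is right in itself, these counts do not say.

This pair's own difference changes by 0.1 kcal/mol between the two settings, within the rule's 0.8 kcal/mol; and the acetoxy member keeps the lower reaction energy from B3LYP/def2-SVP to B3LYP-D3(BJ)/def2-SVP.

How often such an estimate holds was counted on some computed cases of the class; for further cases it may hold less often.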